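`[CH:4]#[N+:2][CH2-:5].C[Se][CH:6]=[CH2:3]>>C[Se][C@H:6]1[CH2:5][N:2]=[CH:4][CH2:3]1`

`[CH:4]#[N+:2][CH2-:5].N#CC[CH:6]=[CH2:3]>>N#CC[C@@H:6]1[CH2:5][N:2]=[CH:4][CH2:3]1`

As drawn, from left to right, either reaction is a 1,3-dipolar cycloaddition of a nitrile ylide to an alkene.

The single change between the two structures is the group on C6 of the alkene: the methylseleno member has a methylseleno group there, with selenium bonded straight to C6, and the cyanomethyl member has a cyanomethyl group, with a methylene carbon bonded to C6 and the cyano group on that methylene. The ylide is identical in both: C4 is a terminal carbon with one hydrogen, triple-bonded to the positively charged N2, and C5 is a methylene carbon bonded to N2 and carrying the negative charge. The alkene's other end, C3, is a plain methylene. Two bonds form, C4-C3 and C5-C6, and C3-C6 drops to a single bond while N2-C4 drops from a triple to a double bond; no bond breaks. The varied group therefore sits directly on an atom that takes a new bond. Each product is a five-membered ring with one nitrogen, a cyclic imine. In both, the group stays on C6, now a ring carbon between C5 and C3.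

A gap is called only where it is larger than 1.0 kcal/mol; the two barriers have the same kind of zero: the separated molecules; each structure is the one optimised in the gas phase, with the solvent model added by a single-point calculation; the barriers are given in electronic energy, all of them at B3LYP-D3(BJ)/def2-SVP.

In the gas phase one finds a barrier of 4.3 kcal/mol for the methylseleno member and of 3.2 kcal/mol for the cyanomethyl member, a gap of 1.1 kcal/mol with the cyanomethyl member as the lower.

In a conductor-like polarizable continuum model of acetonitrile the barrier is 6.3 kcal/mol for the methylseleno member and 5.7 kcal/mol for the cyanomethyl member, a gap of 0.6 kcal/mol: too close to call.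

From the gas phase to the conductor-like model of acetonitrile the methylseleno member's barrier moves by +2.0 kcal/mol and the cyanomethyl member's by +2.5 kcal/mol; the cyanomethyl member's barrier less the methylseleno member's makes a gap of -1.1 kcal/mol before the change and of -0.6 kcal/mol after, a move of 0.5 kcal/mol.

For the 84 pairs counted in this class, which 96 reactions make up, the sizes of the moves have these medians: 1.9 kcal/mol for a barrier, 0.5 kcal/mol for a gap; for eight of ten gaps the move is 1.0 kcal/mol or less; where the gap is called in the gas phase, in 57 pairs, the order holds in the conductor-like model of acetonitrile in 51, turns in none and is too close to call in 6; the class's count takes in this pair too.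

As for a further pair of this class, what the gap is in the gas phase serves as the estimate in the conductor-like model of acetonitrile, and eight of ten stay within 1.0 kcal/mol of that; the barriers themselves move at least twice as far: 1.9 kcal/mol in the median against 0.5 kcal/mol; these numbers leave aside how near the continuum model comes to the truth.

Here the gap moves by 0.5 kcal/mol, which is within the allowance of 1.0 kcal/mol; and the order that is called in the gas phase cannot be called in the conductor-like model of acetonitrile.

How often such an estimate holds was counted on some computed cases of the class; for further cases it may hold less often.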